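A: Look at `C([C@@H](c1ccc(Cl)cc1)O)[CH:1]N[C@H](c1ccccc1)C.[CH2:3]=[CH:7]C(=O)OC>>[C@@H](O)(c1ccc(cc1)Cl)C[C@H:1](N[C@@H](C)c1ccccc1)[CH2:3][CH:7]C(=O)OC`. C1 carries the nitrogen and a methylene chain, C7 carries the ester group, and C3 is a methylene end. The chain runs on to a carbon with a hydroxyl group and a chlorophenyl ring, and the nitrogen also bears a carbon with a methyl group and a phenyl ring.

B: Which bonds change?

A: C1-C3 forms, and C3-C7 becomes a single bond. What happens here is an attack of a carbon radical on an alkene bearing an acceptor group.

B: What would one expect from the structures alone?

A: The forecaster reasoned that the nitrogen on C1 should make the radical nucleophilic, and that the ester group should give the alkene a low-lying acceptor orbital. It expected a good polar match and a clearly exothermic step. It inferred an early transition state with a long forming bond.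

B: What of the energy needed?

A: The forecaster thought the two partners would be held together by dispersion and by weak contacts from the hydroxyl or amine hydrogen to the ester carbonyl. It reasoned that the barrier would reflect the loss of this binding plus an intrinsic cost.

B: How long is C1-C3 at the saddle point?

A: The optimised structure has C1-C3 of length 2.26 Å at the transition state. The forecast of 2.33 Å for C1-C3 lay 0.07 Å too long.

B: And the carbon-carbon double bond of the acrylate?

A: C3-C7 appears as C3-C7 at 1.33 Å at the reactant end, C3-C7 at 1.37 Å at the saddle point and C3-C7 at 1.48 Å at the end of the path.

B: How high is the barrier?

A: The neural network potential OrbMol v2 supplied both geometries and energies. For the numbers, barriers start from the two partners' complex, in gas-phase electronic energy. Here the calculation yields a barrier of 4.4 kcal/mol. The blind guess of 6.5 kcal/mol for the barrier ended up 2.1 kcal/mol too high. The start is one located arrangement of the partners, in one conformer, which need not be the lowest.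

B: And the energy of the whole step?

A: The step comes with a -14.5 kcal/mol reaction energy from one end of the path to the other. The potential imitates ωB97M-V in def2-TZVPD.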